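`C/[C:9](C1CC1)=[S+:8]\[O-:3].COC(=O)[CH:6]=[CH2:2]`

Look at what sits on the reacting atoms, and take the sulfur partner to begin with. C9 carries a methyl group and a cyclopropyl group, and it is double-bonded to S8. S8 in turn carries O3, with the formal plus charge on S8 and the formal minus charge on O3. In the alkene, C6 bears the methoxycarbonyl group, while C2 is a methylene end with two hydrogens and nothing else on it. Here is the step as drawn, with the labels on the reacting atoms: `C/[C:9](C1CC1)=[S+:8]\[O-:3].COC(=O)[CH:6]=[CH2:2]>>COC(=O)[C@@H:6]1[O:3][S:8][C@:9](C)(C2CC2)[CH2:2]1`. The step drawn here, read from left to right, is a 1,3-dipolar cycloaddition of a sulfine (a thiocarbonyl oxide) to an alkene.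

Now read the right-hand side. You find a ring of five atoms that runs C6, O3, S8, C9, C2 and closes back on C6. Two bonds form, C9-C2 and O3-C6. C9-S8 drops to a single bond, and C2-C6 drops to a single bond too. The formal charges on S8 and O3 are gone, and C6 and C9 have each become a stereocentre with four different groups on it. The drawing leaves open how all this happens along the path, and you will meet the questions as we walk it.

Some conventions come next. The level is B3LYP-D3(BJ)/def2-SVP in the gas phase and the energies are given in electronic energy, unless something else is named; a barrier is counted from the complex of the two partners. The bond orders are of Wiberg's kind, in the IAO basis and the charges are IAO charges.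

Keep your eye on the atom pairs C9 and C2, O3 and C6. At 24% of the stretch of the path in which the bonds change the electronic energy at B3LYP-D3(BJ)/def2-SVP in the gas phase is 15.1 kcal/mol above the complex of the two partners, with C9-C2 at 2.40 Å (bond order 0.18), O3-C6 at 2.47 Å (0.10). Where does the transition state lie? The transition state lies at 45% of the stretch of the path in which the bonds change, and judged by how far the bond changes have come, the transition state is early. This transition state is endo, with the methoxycarbonyl as the reference group, and it is s-cis, the non-reacting carbonyl group on C6 having its oxygen on the same side of its bond to C6 as the double bond C2-C6.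

How high is that saddle point? In the calculation the climb to it is a barrier in electronic energy above the complex of the two partners at B3LYP-D3(BJ)/def2-SVP in the gas phase that comes to 18.9 kcal/mol. Beside it the calculation places a barrier in electronic energy above the complex of the two partners at ωB97M-V/def2-TZVP//B3LYP-D3(BJ)/def2-SVP in the gas phase that comes to 26.0 kcal/mol.

Now the two new bonds. Do they change together or one after the other? Along the path C9-C2 changes before O3-C6. C9-C2 is half changed at 47% of the stretch of the path in which the bonds change, and O3-C6 is half changed at 65% of that stretch. The path has a single stage.

Return to C9-C2 and O3-C6 once more. At 50% of the stretch of the path in which the bonds change the electronic energy at B3LYP-D3(BJ)/def2-SVP in the gas phase is 18.4 kcal/mol above the complex of the two partners, with C9-C2 at 2.02 Å (bond order 0.55), O3-C6 at 2.21 Å (0.31). At 50% of that stretch the path is not yet at its end: the energy there lies 44.0 kcal/mol above the minimum at the product end of the path. The calculation gives a reaction energy of -25.6 kcal/mol in electronic energy between the minima at the two ends of the path at B3LYP-D3(BJ)/def2-SVP in the gas phase. The def2-SVP basis is too small for the bonds of oxidised sulfur. This step's reaction energy is better taken from ωB97M-V/def2-TZVP, which on the same geometries gives -22.7 kcal/mol.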